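I start with `[H]/N=[C:4](/N/[C:3](C)=[CH:1]/C)[NH2:2]` and read what sits where. C4 is the central carbon of the guanidine part. It carries an imine nitrogen, the amino group N2 and a bridging nitrogen with one hydrogen. That bridging nitrogen is bonded to C3. C3 bears a methyl group and is doubly bonded to C1. C1 has one hydrogen and a methyl group of its own.

Now the product, `[H]/N=[C:4]1/N[C:3]1(C)[CH:1](C)[NH2:2]`. N2 sits on C1 here. I take the changes one by one. C4-N2 breaks. N2-C1 forms. C4-C3 forms. C3-C1 drops to a single bond. C4, C3 and the bridging nitrogen are now joined pairwise, so the product as drawn holds a ring of three atoms, with the imine still on C4. The amino group has moved from the guanidine carbon to the former alkene carbon.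

At the saddle point the reacting atoms C4, N2, C1 and C3 form a ring of four atoms. I accept that and go on.

What is open? How high is the barrier for this step? What does the product cost against the reactant? How much does the number depend on the level that is named with it?

I need a convention before any energy: barriers are counted from the minimum at the reactant end of the path; unless something else is named they are given in electronic energy, in the gas phase, at B3LYP-D3(BJ)/def2-SVP. The geometries come from that level; every other level is a single point on them.

At the geometry's own level the step has a barrier in electronic energy above the minimum at the reactant end of the path at B3LYP-D3(BJ)/def2-SVP in the gas phase that comes to 87.8 kcal/mol. The two ends of the path are separated by a reaction energy of 37.5 kcal/mol in electronic energy between the minima at the two ends of the path at B3LYP-D3(BJ)/def2-SVP in the gas phase.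

Next I take away the dispersion term and keep the basis set. The single points show a barrier in electronic energy above the minimum at the reactant end of the path at B3LYP/def2-SVP//B3LYP-D3(BJ)/def2-SVP in the gas phase that comes to 88.5 kcal/mol. For the shift, in electronic energy in the gas phase, the change from B3LYP-D3(BJ)/def2-SVP to B3LYP/def2-SVP//B3LYP-D3(BJ)/def2-SVP moves the barrier, counted from the minimum at the reactant end of the path, by 0.7 kcal/mol, which counts as about the same. Here the product lies at a reaction energy of 38.2 kcal/mol in electronic energy between the minima at the two ends of the path at B3LYP/def2-SVP//B3LYP-D3(BJ)/def2-SVP in the gas phase.

Then the third level. Its single points yield a barrier in electronic energy above the minimum at the reactant end of the path at ωB97M-V/def2-TZVP//B3LYP-D3(BJ)/def2-SVP in the gas phase that comes to 85.0 kcal/mol. With it comes a reaction energy of 32.6 kcal/mol in electronic energy between the minima at the two ends of the path at ωB97M-V/def2-TZVP//B3LYP-D3(BJ)/def2-SVP in the gas phase. As for the shift, in electronic energy in the gas phase, the change from B3LYP-D3(BJ)/def2-SVP to ωB97M-V/def2-TZVP//B3LYP-D3(BJ)/def2-SVP lowers the barrier, counted from the minimum at the reactant end of the path, by 2.8 kcal/mol.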